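`CO[CH:3]=[C:6]=O.C[C:2](Cl)=[C:1]=O`

Look at the ends that have to meet. In one molecule, C3 carries a methoxy group and one hydrogen, and it is double-bonded to C6, a carbon with an oxygen on it. In the other, C2 carries a methyl group and a chlorine, and it is double-bonded to C1, again a carbon with an oxygen on it. The reaction as drawn is `CO[CH:3]=[C:6]=O.C[C:2](Cl)=[C:1]=O>>CO[C@H:3]1[C:6](=O)[C@@:2](C)(Cl)[C:1]1=O`. Two new bonds are needed: C3-C1 forms and C6-C2 forms. C3-C6 drops to a single bond, and C2-C1 drops to a single bond. As drawn, from left to right, this step is a [2+2] cycloaddition of two ketenes to a cyclobutane-1,3-dione. The product is a four-membered ring with two carbonyl groups, the methoxy group on one ring carbon, and the methyl group and the chlorine on the carbon across the ring.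

A synthetic chemist who asks for the barrier of this step wants one figure. What is that figure, and from what starting point is it measured? Does it belong to the two free molecules, or to the pair already joined in a complex? How far does it move when the method changes and the structures stay, and what does the surrounding medium do to it?

Any answer starts with a convention: the level is ωB97M-V/def2-TZVP//B3LYP-D3(BJ)/def2-SVP in the gas phase and the energies are given in electronic energy, unless something else is named; a barrier is counted from the separated molecules. The calculation gives a barrier in electronic energy above the separated molecules at ωB97M-V/def2-TZVP//B3LYP-D3(BJ)/def2-SVP in the gas phase that comes to 9.2 kcal/mol.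

The reactant end of the path is a minimum of its own, and that offers a second starting point for the same saddle point. The saddle point then has a barrier in electronic energy above the complex of the two partners at ωB97M-V/def2-TZVP//B3LYP-D3(BJ)/def2-SVP in the gas phase that comes to 13.1 kcal/mol. How far apart do the two starting points lie with the method used for the structures? Counted from the complex of the two partners the barrier in electronic energy at B3LYP-D3(BJ)/def2-SVP in the gas phase is 6.4 kcal/mol higher than counted from the separated molecules. Keep basis-set superposition in mind: with a double-zeta basis, partners that sit close use each other's basis functions, so the complex and the saddle point both come out a few kcal/mol too low relative to the separated molecules.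

Now hold the structures still and change only the method for the energy. On the geometries optimised at B3LYP-D3(BJ)/def2-SVP, the saddle point's and those of the minima on both sides, the barrier in electronic energy above the separated molecules in the gas phase comes to 4.3 kcal/mol at B3LYP-D3(BJ)/def2-SVP, 6.4 kcal/mol at M06-2X/6-31G(d), 10.0 kcal/mol at ωB97X-D/6-311+G(d,p) and 9.2 kcal/mol at ωB97M-V/def2-TZVP. Take the method of the structures as the reference. Going from B3LYP-D3(BJ)/def2-SVP to M06-2X/6-31G(d)//B3LYP-D3(BJ)/def2-SVP, in electronic energy in the gas phase, raises the barrier, counted from the separated molecules, by 2.1 kcal/mol. Going from B3LYP-D3(BJ)/def2-SVP to ωB97X-D/6-311+G(d,p)//B3LYP-D3(BJ)/def2-SVP, in electronic energy in the gas phase, raises the barrier, counted from the separated molecules, by 5.6 kcal/mol.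

The last thing to vary is the surrounding medium. Going from the gas phase to a conductor-like polarizable continuum model of acetonitrile at B3LYP-D3(BJ)/def2-SVP, in electronic energy, lowers the barrier, counted from the separated molecules, by 1.6 kcal/mol, and going from the gas phase to the SMD (solvation model based on density) continuum model of acetonitrile at B3LYP-D3(BJ)/def2-SVP, in electronic energy, lowers the barrier, counted from the separated molecules, by 2.2 kcal/mol. A second pair of continuum models comes next. Going from the gas phase to a conductor-like polarizable continuum model of toluene at B3LYP-D3(BJ)/def2-SVP, in electronic energy, moves the barrier, counted from the separated molecules, by 0.9 kcal/mol, which counts as about the same, and going from the gas phase to the SMD (solvation model based on density) continuum model of toluene at B3LYP-D3(BJ)/def2-SVP, in electronic energy, moves the barrier, counted from the separated molecules, by 0.9 kcal/mol, which counts as about the same.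

Where does the step lead? The step shows a reaction energy of -30.9 kcal/mol in electronic energy between the minima at the two ends of the path at B3LYP-D3(BJ)/def2-SVP in the gas phase. The step has a reaction energy of -33.7 kcal/mol in electronic energy between the minima at the two ends of the path at ωB97M-V/def2-TZVP//B3LYP-D3(BJ)/def2-SVP in the gas phase.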